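`C/[C:5](=[C:6](\N)[C:9](=O)O)[N:8](N)N`

N8-C9 has to form, C9-C6 has to break and N8-C5 has to break in the reaction drawn as `C/[C:5](=[C:6](\N)[C:9](=O)O)[N:8](N)N>>C[C:5]#[C:6]N.N[N:8](N)[C:9](=O)O`. The steps classed with this one are steps that start from one molecule, taken from a public data set and computed anew; they share one pattern of bonds with it: a carbon-nitrogen bond forms, a carbon-carbon bond breaks, a carbon-nitrogen bond breaks and a carbon-carbon double bond becomes a triple bond. The class takes in which changing bonds share an atom and leaves out all else in a structure; in size the members go up to 10 non-hydrogen atoms.

The reactant is one open-chain molecule of ten non-hydrogen atoms, built around the carbon-carbon double bond C6-C5. Neither of these two carbons bears a hydrogen. C5 carries a methyl group and the nitrogen N8. C6 carries an amino group and the carboxylic acid carbon C9, which bears a carbonyl oxygen and a hydroxyl group. N8 is bonded to C5 and to two amino nitrogens, and it stands at the centre of a chain of three nitrogens. N8 and C9 sit on opposite ends of the double bond, and the reactant has no bond between them.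

The new bond N8-C9 joins these two atoms. C9-C6 breaks, which parts the acid carbon from the alkene carbon that held it, and N8-C5 breaks, which parts the nitrogen chain from the other alkene carbon. C6-C5 rises to a triple bond. At the saddle point the reacting atoms N8, C9, C6 and C5 form a ring of four atoms. One molecule enters and two leave. The alkyne has four non-hydrogen atoms: beyond the triple bond, C5 now bears just the methyl group and C6 just the amino group. The second product has six, and in it N8 bears C9 where the reactant had C5, which makes it a carbamic acid.

The two barriers told here count from the minimum at the reactant end of the path; in this class one molecule passes through the saddle point; all at B3LYP-D3(BJ)/def2-SVP, geometries and harmonic frequencies too, as an ideal gas at 298.15 K and 1 atm. A Gibbs free energy of activation adds to the electronic barrier the changes in zero-point energy, thermal enthalpy and, times minus the temperature, entropy. This step's barrier goes from 76.5 kcal/mol in electronic energy to 74.3 kcal/mol in free energy: by -2.2 kcal/mol. Four in five of 50 counted steps of the class show a correction from -4.0 kcal/mol to -1.3 kcal/mol, median -2.6 kcal/mol; this step's correction lies inside that range. To estimate a further step of this class, take 2.6 kcal/mol off its electronic barrier and expect to be within 1.4 kcal/mol, as for at least four in five counted steps. Here: 73.9 kcal/mol with the median correction, 74.3 kcal/mol by the calculation: 0.4 kcal/mol apart, inside the margin.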